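`O=[N+]([O-])[c:8]1[c:3]([O:6][CH2:9][CH:1]=[CH2:7])cc[cH:4][cH:11]1>>O=[N+]([O-])[C@:8]1([CH2:7][CH:1]=[CH2:9])[C:3](=[O:6])C=C[CH:4]=[CH:11]1`

`CC(=O)OC[c:8]1[c:3]([O:6][CH2:9][CH:1]=[CH2:7])cc[cH:4][cH:11]1>>CC(=O)OC[C@@:8]1([CH2:7][CH:1]=[CH2:9])[C:3](=[O:6])C=C[CH:4]=[CH:11]1`

The two reactions drawn here belong to one class: read from left to right, each is a Claisen-type [3,3]-sigmatropic rearrangement of an allyl vinyl or allyl aryl ether, sulfide or amine.

The nitro member and the acetoxymethyl member share their whole reacting core. Each starts from a benzene ring with six carbons, and each carries an allyl ether on that ring. O6 sits on ring carbon C3 and holds the allyl chain through C9. The chain runs on to C1, and C1-C7 is its double bond, with C7 as the free methylene end. Ring carbon C8 stands next to C3 and has C11 as its other ring neighbour.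

In both reactions C8-C7 forms and O6-C9 breaks. C3-O6 rises to a double bond, C9-C1 rises to a double bond, and C1-C7 drops to a single bond. In the ring, C8-C3 and C11-C8 drop to single bonds, while C4-C11 rises to a double bond.

The one group that is changed sits directly on C8, an atom that gains a bond. In the nitro member, C8 carries a nitro group through its nitrogen. In the acetoxymethyl member, C8 carries a methylene group whose oxygen bears an acetyl group.

Each product is a ring ketone with C3 as its carbonyl carbon. C8 is now a saturated ring carbon holding the changed group and the allyl chain, attached through C7, with C1-C9 as the chain's double bond.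

No lower barrier is named where the two lie within 1.0 kcal/mol; either member's barrier starts from the reactant at its lowest located minimum; both levels use one set of geometries, optimised at B3LYP-D3(BJ)/def2-SVP; the numbers compared are electronic energies in the gas phase.

The nitro member's barrier stands at 40.3 kcal/mol and the acetoxymethyl member's at 41.0 kcal/mol at M06-2X/def2-TZVP, a gap of 0.7 kcal/mol: too close to call.

At ωB97M-V/def2-TZVP one finds a barrier of 39.0 kcal/mol for the nitro member and of 40.1 kcal/mol for the acetoxymethyl member; between the two lies a gap of 1.1 kcal/mol, the nitro member being the lower.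

Going from M06-2X/def2-TZVP to ωB97M-V/def2-TZVP, the barrier of the nitro member moves by -1.3 kcal/mol, that of the acetoxymethyl member by -0.9 kcal/mol: the gap (the acetoxymethyl member's barrier less the nitro member's) goes from +0.7 kcal/mol to +1.1 kcal/mol and so moves by 0.4 kcal/mol.

Taking the counted pairs of the class together, 1,459 pairs of 1,490 reactions, the sizes of the moves have these medians: 1.2 kcal/mol for a barrier, 0.2 kcal/mol for a gap; for eight of ten gaps the move is 0.4 kcal/mol or less; 820 of the pairs have a gap that is called at M06-2X/def2-TZVP: at ωB97M-V/def2-TZVP the order is kept in 753 of these, turned round in none and too close to call in 67; this pair is among those counted.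

Turning to a further pair of the class, the gap at M06-2X/def2-TZVP carries over to ωB97M-V/def2-TZVP as it is, within 0.4 kcal/mol in eight cases of ten; the barriers themselves move at least twice as far: 1.2 kcal/mol in the median against 0.2 kcal/mol; these numbers leave aside how near either level comes to the truth.

Worked on this pair: a move of 0.4 kcal/mol, within the allowance of 0.4 kcal/mol; at M06-2X/def2-TZVP the two are too close to call; at ωB97M-V/def2-TZVP the nitro member has the lower barrier.

How often such an estimate holds was counted on some computed cases of the class; for further cases it may hold less often.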